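`N#CC[C:8](=[CH2:5])[CH2:1][O:7][C:9]#[N:6]`

N6-C5 has to be made and O7-C1 has to be broken in the step `N#CC[C:8](=[CH2:5])[CH2:1][O:7][C:9]#[N:6]>>N#CC[C:8]([CH2:5][N:6]=[C:9]=[O:7])=[CH2:1]`.

The step drawn here, read from left to right, is a [3,3]-sigmatropic rearrangement of an allylic cyanate or thiocyanate to an isocyanate or isothiocyanate.

On the left of the arrow, the methylene carbon C1 is bound to C8 and to O7. O7 carries C9, and C9 is joined to N6 by a triple bond. C8 also holds a double bond to the methylene carbon C5, and an arm that ends in a cyano group. That arm appears unchanged on both sides of the arrow. On the right, N6 is bound to C5, the atoms N6, C9 and O7 form a row joined by two double bonds, and the double bond from C8 runs to C1. So C8-C5 drops to a single bond, while C1-C8 and C9-O7 each rise to a double bond. N6-C9, triple on the left, is double on the right. At the transition state the reacting atoms form a ring of six atoms: C1, O7, C9, N6, C5 and C8.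

Open so far are the place of the transition state, its height, and the way the two drawn changes are shared out along the path. Now the path, from the reactant end to the product end.

The setting, unless another is named: electronic energy, B3LYP-D3(BJ)/def2-SVP, the gas phase; a barrier is measured from the minimum at the reactant end of the path. By bond order is meant the Wiberg bond order in the IAO basis, by charge the IAO charge.

The atoms to look at are C5 and N6, then C1 and O7. At 2% of the stretch of the path in which the bonds change the electronic energy at B3LYP-D3(BJ)/def2-SVP in the gas phase is 8.0 kcal/mol above the minimum at the reactant end of the path, with N6-C5 at 2.73 Å (bond order 0.03), O7-C1 at 1.55 Å (0.78).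

Where does the transition state lie? The transition state lies at 34% of the stretch of the path in which the bonds change.

How high is the barrier? The calculation gives a 16.7 kcal/mol barrier at B3LYP-D3(BJ)/def2-SVP in the gas phase, in electronic energy, above the minimum at the reactant end of the path. Beside it stands a 20.5 kcal/mol barrier at ωB97M-V/def2-TZVP//B3LYP-D3(BJ)/def2-SVP in the gas phase, in electronic energy, above the minimum at the reactant end of the path.

The same atoms, C5 and N6, then C1 and O7, come up again at the saddle point. At 34% of the stretch of the path in which the bonds change the electronic energy at B3LYP-D3(BJ)/def2-SVP in the gas phase is 16.7 kcal/mol above the minimum at the reactant end of the path, with N6-C5 at 2.40 Å (bond order 0.19), O7-C1 at 2.00 Å (0.37).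

The path goes on beyond the point at 34% of that stretch: the energy there is still 47.9 kcal/mol above the minimum at the product end of the path. The step comes out with a -31.2 kcal/mol reaction energy at B3LYP-D3(BJ)/def2-SVP in the gas phase, in electronic energy, between the minima at the two ends of the path.

Do the two bonds change together or one after the other? Along the path N6-C5 lags behind O7-C1. Taking the two one by one, O7-C1 reaches half of its change at 29% of the stretch of the path in which the bonds change, and N6-C5 reaches half of its change at 61% of that stretch.

Which of the two has come further at the transition state, O7-C1 or N6-C5? O7-C1 is further along than N6-C5 at the transition state.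

Is the transition state early or late? Early or late is judged here by the bond orders: on average the two forming and breaking bonds have come 38% of their way at the transition state (early under 40%, late over 60%), which makes it early; the place on the way, in per cent of the stretch, is a second measure.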